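What has to be known about `c12[n:7]cnc(N)c1nc(n2[C@H]1[C@@H]([C@@H]([C@H](O1)CO)O)O)C.c1(ccc(cc1)[CH2:5][Br:3])F>>n1c(c2nc(C)n(c2[n+:7]([CH2:5]c2ccc(F)cc2)c1)[C@@H]1O[C@H](CO)[C@@H](O)[C@H]1O)N.[Br-:3]`, and what can be read off it alone? The forecaster reasoned that the lone pair of N7 should attack C5 from the back as bromide leaves. The step is an SN2 attack on an alkyl halide by a pyridine-type ring nitrogen. The drawing settles the bonds: N7-C5 forms, C5-Br3 breaks, and N7 carries a formal positive charge in the product.

What would the transition state look like? The forecaster reasoned that two neutral molecules become a cation and an anion here. It concluded that the transition state should be late and strongly polarized. The forecaster expected C5-Br3 to be well stretched. It also expected N7-C5 to be fairly advanced, with a distance clearly above that of the final bond.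

How high should the barrier be? The forecaster argued that the ring on C5 should ease the barrier compared with a simple alkyl bromide. It thought that the sugar hydroxyl groups should win back some energy by binding the developing bromide. The forecaster judged that the ribose beside N7 should add some cost. It reasoned that bringing two molecules together should cost free energy on top of the electronic barrier.

What kind of numbers can test all this? A neural network potential named OrbMol v2 gave both energies and geometries. The scale is gas-phase free energy (Grimme's treatment of low modes, 298 K, 1 atm), from the separate molecules, except where stated. Also, bond orders (Wiberg) and charges are from GFN2-xTB.

How long is the carbon-bromine bond before anything happens? The fluorobenzyl bromide has a C5-Br3 length of 1.97 Å in the path's first minimum. And at the saddle point? The optimised structure has C5-Br3 at 2.62 Å in the transition state. The forecast of 2.55 Å for C5-Br3 lay 0.07 Å too short.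

What of the new bond? The product has N7-C5 measuring 1.49 Å at the path's product end. Beside that stands an N7-C5 distance of 2.03 Å at the saddle. The forecast of 2.08 Å for N7-C5 came out 0.05 Å too long.

How straight is the line through the three reacting atoms? The computation returns an angle N7-C5-Br3 of 163° at the saddle point.

Lengths alone leave open how much of each bond is present in that one picture. The computed structure carries an N7-C5 bond order of 0.32 at the transition state and a C5-Br3 bond order of 0.44.

Where has the charge gone? The substrate has given up charge at the transition state, and the fluorobenzyl bromide has taken up charge at the transition state.

That leaves the height, which no drawing can supply. How much does this transition state cost? The calculation arrives at a barrier that comes to 34.5 kcal/mol. The blind guess of 29.0 kcal/mol for the barrier proved 5.5 kcal/mol too low. A single starting conformer stands behind the barrier. The potential approximates ωB97M-V/def2-TZVPD.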